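Let us stand at the reactant end of the path, with the two partners side by side on the board, and write the step as drawn: `C[N-:6][N+:2]#[C:5]c1ccccc1.FC(F)(F)[C:8]#[N:7]>>C[n:6]1[n:2][c:5](-c2ccccc2)[n:7][c:8]1C(F)(F)F`. As drawn, from left to right, this step is a 1,3-dipolar cycloaddition of a nitrile imine to a cyano group.

Now we read the left side atom by atom. A methyl group is attached to N6, and N6 carries a formal negative charge. Next to it comes N2, with a formal positive charge. N2 is joined to C5 by a triple bond, and C5 carries the phenyl group. So N6, N2 and C5 make a chain of three atoms, with opposite formal charges on N6 and N2. The other partner has a trifluoromethyl group on C8, and C8 is joined to N7 by a triple bond. Neither atom of that cyano group bears a formal charge.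

On the right of the arrow stands one ring of five atoms, and it carries all three groups. Walking round it, we meet N6, N2, C5, N7 and C8, and then N6 again. The methyl group has stayed on N6, the phenyl group on C5 and the trifluoromethyl group on C8. Comparing the two sides, two bonds form: C5-N7 and N6-C8. Each joins one end of the chain to one end of the cyano group. No bond breaks as drawn: C5-N2 and N7-C8 stand in the ring as well.

Let us fix our terms. Here the level is B3LYP-D3(BJ)/def2-SVP in the gas phase, energies are told in electronic energy and a barrier is measured from the complex of the two partners, save where something else is named. By bond order is meant the Wiberg bond order in the IAO basis, by charge the IAO charge. Along the path the bonds change in one stage.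

Where does the transition state lie on the way? 28% of the stretch of the path in which the bonds change lies before the transition state. How far have the bond changes come at that point? Judged by how far the bond changes have come at the transition state, 15% on average (under 40% early, over 60% late), the transition state is early; the per cent of the stretch says where it lies on the way, which is another measure. How far apart do C5 and N7, and N6 and C8, stand there? At 28% of the stretch of the path in which the bonds change, the electronic energy at B3LYP-D3(BJ)/def2-SVP in the gas phase is 4.0 kcal/mol above the complex of the two partners, with C5-N7 at 2.40 Å (bond order 0.17), N6-C8 at 2.15 Å (0.26).

How high is the barrier? The climb comes out as a barrier that comes to 4.0 kcal/mol in electronic energy above the complex of the two partners at B3LYP-D3(BJ)/def2-SVP in the gas phase. Beside it stands a barrier that comes to 5.0 kcal/mol in electronic energy above the complex of the two partners at ωB97M-V/def2-TZVP//B3LYP-D3(BJ)/def2-SVP in the gas phase.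

Where do C5-N7 and N6-C8 stand on the other side of the transition state? At 76% of the stretch of the path in which the bonds change, the electronic energy at B3LYP-D3(BJ)/def2-SVP in the gas phase is 31.6 kcal/mol below the complex of the two partners, with C5-N7 at 1.81 Å (bond order 0.86), N6-C8 at 1.55 Å (0.97). At 76% of that stretch the path is not yet at its end: the energy there lies 54.4 kcal/mol above the minimum at the product end of the path. The calculation finds a reaction energy that comes to -86.0 kcal/mol in electronic energy between the minima at the two ends of the path at B3LYP-D3(BJ)/def2-SVP in the gas phase.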